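Bonds to make and break in `C[Si](C)(C)C[C:4]1=[C:9](C#N)[C@H:8]2O[C@@H:1]1[CH:2]=[CH:7]2>>C[Si](C)(C)C[c:4]1[c:9](C#N)[cH:8]o[cH:1]1.[CH:7]#[CH:2]`: C8-C7 and C1-C2 are the two that break, and no pair of atoms ends up newly joined. As drawn, from left to right, this step is a retro-Diels-Alder loss of an alkyne from a 7-oxanorbornadiene to a furan.

Reading the reactant round by label: the carbon ring runs C1, C2, C7, C8, C9, C4 and back to C1, six atoms in all, and a single oxygen bridges C1 and C8. That bridge divides the molecule into two five-membered rings, each holding the oxygen, C1 and C8. C1 and C8 are the bridgeheads, and each bears one hydrogen. The two double bonds are C9-C4 and C2-C7. C2 and C7 each bear one hydrogen and no other group. C4 bears the trimethylsilylmethyl group, with a methylene standing between silicon and C4. C9 bears the cyano group. So both substituents sit on the C9-C4 side of the bicycle, and the C2-C7 side is bare.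

C8-C7 and C1-C2 are the two bonds that tie C2 and C7 to the bridgeheads. With both broken, C2 and C7 leave as acetylene, `[CH:7]#[CH:2]`, and C2-C7 rises to a triple bond. In the remaining ring, C8-C9 rises to a double bond, C4-C1 rises to a double bond, and C9-C4 drops to a single bond. New in `C[Si](C)(C)C[c:4]1[cH:1]o[cH:8][c:9]1C#N` is the furan ring, made up of the oxygen, C1, C4, C9 and C8, with the trimethylsilylmethyl group on C4, the cyano group on C9, and one hydrogen each on C1 and C8.

Geometries from B3LYP-D3(BJ)/def2-SVP; on them electronic energies in the gas phase, barriers from the reactant at its lowest located minimum. This step's barrier is 40.7 kcal/mol at M06-2X/def2-TZVP and 44.0 kcal/mol at ωB97M-V/def2-TZVP: it moves by +3.3 kcal/mol. For that change the class's median is +3.8 kcal/mol over 193 steps computed alike; eight of ten lie between +3.3 kcal/mol and +4.4 kcal/mol; this step lies at the lower edge of that span. A next step of this class computed alike: its barrier at M06-2X/def2-TZVP plus the class's median, give or take 0.6 kcal/mol, is what to expect at ωB97M-V/def2-TZVP: it held in eight of ten or more of these steps. On this step itself 40.7 kcal/mol with the median added gives 44.5 kcal/mol, 0.5 kcal/mol from the 44.0 kcal/mol at ωB97M-V/def2-TZVP: within that allowance; with nothing added the two barriers lie 3.3 kcal/mol apart; this step is itself among the 193 steps counted.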